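`FC(F)[N+:5]([B-:6](F)(F)[CH2:9][CH:7]=[CH2:3])=[CH2:4]>>FC(F)[N:5]([B:6](F)F)[CH2:4][CH2:3][CH:7]=[CH2:9]`

`COC(=O)C[N+:5]([B-:6](F)(F)[CH2:9][CH:7]=[CH2:3])=[CH2:4]>>COC(=O)C[N:5]([B:6](F)F)[CH2:4][CH2:3][CH:7]=[CH2:9]`

The pair shown is made of two reactions of a single class: each time, from left to right as drawn, a transfer of the allyl group from boron to the imine carbon within the adduct of an allylborane with an imine, over a ring of six, giving an aminoborane.

Both members share the same drawn change at the same labelled atoms: C3, C4, N5, B6, C7 and C9. The left-hand side of each reaction is one molecule in which B6 bears two fluorines and an allyl group bonded through C9, with a double bond between C7 and C3. B6 is also bonded to N5, which is double-bonded to the methylene carbon C4. N5 carries a formal positive charge and B6 a formal negative charge. The right-hand side is one uncharged molecule: N5 is bonded to B6 and to a chain of four carbons, C4, C3, C7 and C9, which ends in a double bond between C7 and C9. C3-C4 forms and C9-B6 breaks. C7-C9 rises to a double bond, while C3-C7 and N5-C4 each drop to a single bond.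

The one changed group stands on N5 on both sides, on an atom whose bonds change. In the difluoromethyl member, the carbon bonded to N5 bears two fluorines and a hydrogen. In the (methoxycarbonyl)methyl member, the carbon bonded to N5 is a methylene bearing the ester group, whose carbonyl carbon is two bonds from N5.

Reaction energies are ranked with their signs, the more negative being the lower, and not ranked at 1.0 kcal/mol or less apart; neither the kind of energy nor the level changes: each number is an electronic reaction energy at B3LYP-D3(BJ)/def2-SVP; a reaction energy is, for both members, the difference between the reactant and the product, each at its lowest located minimum, left-hand side subtracted from right-hand side; the structures of reactants and products were optimised once, in the gas phase, and both media use them.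

The difluoromethyl member's reaction energy in the gas phase amounts to -35.8 kcal/mol, the (methoxycarbonyl)methyl member's to -26.1 kcal/mol; the two differ by 9.7 kcal/mol, with the difluoromethyl member the lower.

For the reaction energy in a conductor-like polarizable continuum model of acetonitrile the calculation returns -30.4 kcal/mol for the difluoromethyl member and -23.3 kcal/mol for the (methoxycarbonyl)methyl member, so that the difluoromethyl member lies 7.1 kcal/mol lower.

Subtracting the difluoromethyl member's reaction energy from the (methoxycarbonyl)methyl member's gives the energy of a formal exchange: the (methoxycarbonyl)methyl member's reaction forwards, the difluoromethyl member's backwards.

As the medium changes, the difluoromethyl member's reaction energy shifts by +5.4 kcal/mol, the (methoxycarbonyl)methyl member's by +2.8 kcal/mol; the difference reads +9.7 kcal/mol in the gas phase and +7.1 kcal/mol in the conductor-like model of acetonitrile and so changes by 2.6 kcal/mol.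

For this class the count runs over 182 pairs, which draw on 134 reactions: the median sizes are 5.5 kcal/mol for the shift of a reaction energy and 0.6 kcal/mol for the change of a difference; in eight pairs out of ten the change stays at 1.2 kcal/mol or less; ranking is possible in the gas phase for 102 pairs: in the conductor-like model of acetonitrile the ranking comes out the same in 86, opposite in none, too close to call in 16; this pair was itself counted for the class.

If a further pair from the class is to be judged, take the difference as it stands in the gas phase and use that value in the conductor-like model of acetonitrile: eight pairs out of ten stay within 1.2 kcal/mol; in 86 of the 102 ranked pairs the lower member stays the same; single reaction energies are shifted at least twice as much, 5.5 kcal/mol against 0.6 kcal/mol in the median; the 1.2 kcal/mol reflects how the differences scatter, not how accurate the continuum model is.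

For this pair the rule is off by 2.6 kcal/mol, a miss outside the 1.2 kcal/mol that covers eight pairs in ten; the ranking is the same both times: the difluoromethyl member lies lower in the gas phase and in the conductor-like model of acetonitrile.

How often such an estimate holds was counted on some computed cases of the class; for further cases it may hold less often.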